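In `C=C[C:4]#[N+:3][O-:1].C[C:6]1=[CH:9]CCCC1=O>>C=C[C:4]1=[N:3][O:1][C@@:6]2(C)C(=O)CCC[C@@H:9]12`, a vinyl group sits on C4, the carbon of the nitrile oxide, whose N3 and O1 carry the formal positive and negative charges; on the other molecule, a cyclohexenone, the alkene carbon C6 bears a methyl group and stands next to the ring carbonyl, while the alkene carbon C9 bears a single hydrogen. As drawn, from left to right, this step is a 1,3-dipolar cycloaddition of a nitrile oxide to an alkene. The left side holds these two molecules and the right side holds one, a bicyclic ketone. In it, a new ring of five atoms, made up of C4, N3, O1, C6 and C9, shares the edge between C6 and C9 with the six-membered carbon ring. Two bonds are new on the product side. C4-C9 forms between the nitrile oxide carbon and the ring carbon that bears hydrogen, and O1-C6 forms between the oxygen and the ring carbon that bears the methyl group. C9-C6 drops to a single bond. C4-N3 is drawn triple on the left and double on the right. The formal charges on N3 and O1 are absent from the product. There, O1 is attached to the carbon next to the carbonyl, and C6 and C9 are both drawn as stereocentres. Each reaction energy is the difference between the separate, relaxed molecules of the two sides: what the product side has, less what the reactant side has; geometries, harmonic frequencies and energies are all computed at B3LYP-D3(BJ)/def2-SVP in the gas phase; throughout this class two molecules become one; free energies are for ideal gases at 298.15 K, each species at 1 atm. This step has an electronic reaction energy of -38.4 kcal/mol; in free energy it stands at -20.3 kcal/mol: a correction of +18.1 kcal/mol. Two molecules end as one, so free motion has turned into vibration: the entropy term alone comes to +15.6 kcal/mol; the remaining +2.5 kcal/mol of the correction comes from zero-point energy and thermal enthalpy. Class aside, over 22,021 computed steps in which two molecules become one, none larger than 28 non-hydrogen atoms, the middle one of the corrections is +18.1 kcal/mol; four in five stay between +16.1 kcal/mol and +19.7 kcal/mol; without a class to go by, the estimate is the electronic reaction energy plus 18.1 kcal/mol, give or take 2.0 kcal/mol. The margin is too narrow for some kinds of joining, though, whose correction is only about 15 kcal/mol. +17.3 kcal/mol is the median correction of 1,539 counted steps of this one class; four in five of them lie from +15.4 kcal/mol to +18.5 kcal/mol; this step's own correction lies inside that range. The class's rule gives a further step's reaction energy in free energy as its electronic reaction energy plus 17.3 kcal/mol, give or take 1.9 kcal/mol, that range's farthest reach from its median; it is the correction's spread that the margin measures: how accurate the reaction energy is at this level is another matter. On this step the rule by the count of molecules gives -20.3 kcal/mol, which is the computed value to the tenth. The class's rule on this step: -38.4 kcal/mol plus 17.3 kcal/mol gives -21.1 kcal/mol, 0.8 kcal/mol from the computed -20.3 kcal/mol, inside the class's margin of 1.9 kcal/mol; of the two the rule by the count of molecules lands nearer. With the geometries unchanged, a better level, ωB97M-V/def2-TZVP, gives this step an electronic reaction energy of -46.6 kcal/mol.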